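`[Ni:5](<-[P:4](C)(C(C)(C)C)C(C)(C)C)([Cl:6])[CH2:1][CH2:3]c1c(cc(cc1)S(=O)(N1C[C@H](C)C[C@H](C)C1)=O)C(=O)O>>[NiH:5]<-1(<-[CH2:1]=[CH:3]1c1ccc(S(=O)(=O)N2C[C@@H](C)C[C@H](C2)C)cc1C(O)=O)(<-[P:4](C(C)(C)C)(C(C)(C)C)C)[Cl:6]`

I begin at the far end of the drawing, at the piperidine ring. Two of its carbons carry a methyl group each, and both of those carbons are stereocentres. The ring nitrogen is bonded to a sulfonyl group. I cross that sulfur to a benzene ring. This ring also carries a carboxylic acid, on the carbon beside the one bonded to C3. C3 holds the benzene ring, H3 and C1. C1 is a methylene carbon, and it is bonded to Ni5. Now I am at the metal. What sits on it? At the start Ni5 bears di-tert-butylmethylphosphine and chloride. The step is the loss of a beta hydrogen from a nickel alkyl to the metal. At the start H3 and C3 are held by Ni5 in an agostic contact, which the drawing leaves out. This is a single step of the cycle, from a complex treated as already formed. In the drawing Ni5-H3 forms while C3-H3 breaks; C3 joins Ni5 as part of the bound alkene. Behind coordinates and energies stands OrbMol v2, a neural network potential. At the start C1 stands across Ni5 from P4, at the end the former H3 from Cl6, and no rearranged form was calculated.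

The forecaster had the drawing, the kind of step, the method and a note on the starting form, and no number. The forecaster judged the start to be well along the path already, with H3 pressed into the open site of a neutral nickel centre and C3-H3 already stretched. It reasoned that no ligand had to leave and no large reorganisation was needed; H3 only had to slide from C3 onto Ni5 while C1 and C3 tilted into a side-on hold. The bulky phosphine was taken to keep the metal low-coordinate, and its strong donation was thought to weaken Ni5-C1, which favoured trading the alkyl for a weaker alkene donor. It judged chloride a good partner for the forming hydride. The sulfonamide and the acid seemed to matter little, since the ring rewarded the developing alkene through conjugation while the ortho group added only some twist and perhaps a weak contact. It reasoned that compact first-row orbitals on nickel gave a small barrier from an agostic minimum, and it expected the final form close in energy to the start, perhaps a little above it. The saddle point was placed fairly late, with Ni5-H3 almost formed.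

Now I open the calculation. How far along is the starting form already? C3-H3 is 1.23 Å in the starting form. In the starting form Ni5-C3 stands at 2.10 Å. In the starting form the angle C3-H3-Ni5 measures 94°. I follow H3 next. Ni5-H3 is 1.61 Å in the starting form, 1.44 Å at the top of the barrier and 1.43 Å in the final form. For Ni5-H3 at the saddle the forecast was 1.50 Å, 0.06 Å too long. The saddle-point length of C3-H3 is left out, as the method fixes it less well. I leave H3 there and look at the frame around it. At the top of the barrier C1-C3 reads 1.40 Å; it is 1.47 Å in the starting form and 1.36 Å in the final form. In the starting form Ni5-C1 is 1.88 Å, at the top of the barrier 2.00 Å. Ni5-P4 goes from 2.27 Å through 2.21 Å at the top of the barrier to 2.15 Å. Ni5-Cl6 passes from 2.17 Å through 2.22 Å at the top of the barrier to 2.24 Å.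

Now I turn to the energies. OrbMol v2 approximates ωB97M-V/def2-TZVPD, and a small network taught at that level on similar steps corrected its electronic energies. All three points were computed with paired spins, as a singlet. The scale is gas-phase electronic energy, from the starting form. I find a saddle point 1.7 kcal/mol above the start. The barrier comes from a single starting conformer. For the barrier the forecast was 6.0 kcal/mol, 4.3 kcal/mol too high. The end minus the start is -0.1 kcal/mol, too little to call one the lower. One barrier of the step, forward or back, is near the method's error. Zero-point energy is not part of the electronic energies, while a hydrogen moves in this step.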